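I start with what the forecaster could see: the structures, the bonds that change, the level and the medium. It could see no number of the calculation. I take the same view and read the step.

`F[C:6]1=[CH:8][C@H:3]([B:1]2OCCO2)[CH:4]=[CH:5]1>>F[C:6]1=[CH:5][C@@H:4]([B:1]2OCCO2)[CH:3]=[CH:8]1`

As drawn, from left to right, this step is a [1,5]-sigmatropic shift of a boryl group around a cyclopentadiene ring. The two sides of this step are mirror images of one molecule, which a drawing without stereo marks does not show: the step is degenerate.

I read the drawing atom by atom. The carbon ring has five atoms. Boron, labelled B1, hangs on C3. It also sits in a second five-membered ring, with two oxygens and two carbons. C3 carries one hydrogen and has C4 and C8 as its ring neighbours. Fluorine stands on C6. The ring is drawn with two double bonds, C6-C8 and C4-C5.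

Now the product. Boron stands on C4, so B1-C3 breaks and B1-C4 forms. The double bonds are redrawn with it. C3-C8 rises to a double bond, and C5-C6 rises to a double bond. C4-C5 drops to a single bond, and C6-C8 drops to a single bond. That much is plain from the drawing.

Next, the forecaster's reasoning. The forecaster reasoned that reactant and product were the same compound. The forecaster argued that the transition state had to be symmetric because of that. It expected B1-C3 and B1-C4 to be of equal length there. Each bond should be stretched beyond a normal single bond between boron and carbon. Each should also stay short enough to share the boron p orbital with the allyl fragment. The forecaster concluded that the transition state would be central.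

The barrier came from a separate line of thought. The forecaster thought the empty p orbital on boron would accept density from the diene during the slide. It reasoned that this would make the shift easy. It thought the two ring oxygens would partly quench that acceptor character and raise the barrier. It thought the fluorine on C6 would push the barrier up a little by inductive withdrawal.

I turn to the calculation and take one item at a time. I begin with the bond that breaks. The optimised reactant has B1-C3 at 1.58 Å at the reactant end of the path. Next comes B1-C3 at 1.77 Å at the transition state. The forecast of 1.97 Å for B1-C3 was 0.20 Å too long.

Now the bond that forms. The optimised product has B1-C4 at 1.58 Å at the product end of the path. Next comes B1-C4 at 1.78 Å at the transition state. The forecast of 1.97 Å for B1-C4 was 0.19 Å too long. I set the two side by side. B1-C4 at the transition state, 1.78 Å, and B1-C3, 1.77 Å, are about the same. Along the way, the path runs in one stage.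

Lengths done, I go to bond orders, and here charges are IAO charges and bond orders are Wiberg bond orders in the IAO basis, at B3LYP-D3(BJ)/def2-SVP. The two boron bonds show a B1-C4 bond order of 0.50 at the transition state and a B1-C3 bond order of 0.52. Around the ring I read a C3-C8 bond order of 1.28 and a C5-C6 bond order of 1.40. Beside those stand a C4-C5 bond order of 1.30 and a C6-C8 bond order of 1.41.

How far has each boron bond come? B1-C4 has made 54% of its change in bond order. B1-C3 has made 45% of its change in bond order. On average the two forming and breaking bonds stand at 49% of their change in bond order. The pair also shows a synchronicity of 0.91 at the transition state. The blind forecast that the transition state would be central holds: this is a central transition state.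

Now the charges, atom by atom. Boron sets 0.50 e on B1 at the reactant end of the path beside 0.50 e on B1 at the transition state. The old point of attachment shows -0.25 e on C3 at the reactant end of the path beside -0.20 e on C3 at the transition state. The new point of attachment shows -0.13 e on C4 at the reactant end of the path beside -0.19 e on C4 at the transition state.

Energy comes last. What follows is electronic energy at ωB97M-V/def2-TZVP on geometries from B3LYP-D3(BJ)/def2-SVP in the gas phase, with each barrier counted from the reactant at its lowest located minimum, wherever nothing else is named. I look at the two ends of the step, and the calculation gives a reaction energy of 0.0 kcal/mol between the reactant and the product, each at its lowest located minimum, in electronic energy at ωB97M-V/def2-TZVP//B3LYP-D3(BJ)/def2-SVP in the gas phase.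

What does a continuum around the molecule do to the climb? Going from the gas phase to the SMD (solvation model based on density) continuum model of acetonitrile at B3LYP-D3(BJ)/def2-SVP, in electronic energy, moves the barrier, counted from the reactant at its lowest located minimum, by 0.0 kcal/mol: the two values count as about the same. Going from the gas phase to the SMD (solvation model based on density) continuum model of toluene at B3LYP-D3(BJ)/def2-SVP, in electronic energy, moves the barrier, counted from the reactant at its lowest located minimum, by 0.0 kcal/mol: the two values count as about the same.

Now the height itself. Level after level on the same structures (the saddle point and the minima on both sides, from B3LYP-D3(BJ)/def2-SVP), the barrier in electronic energy above the reactant at its lowest located minimum in the gas phase reads 14.2 kcal/mol at B3LYP-D3(BJ)/def2-SVP, 14.8 kcal/mol at B3LYP-D3(BJ)/6-31G(d), 12.3 kcal/mol at PBE0-D3(BJ)/def2-TZVP, 15.1 kcal/mol at ωB97X-D/def2-TZVP and 14.7 kcal/mol at ωB97M-V/def2-TZVP. The blind forecast of 21.0 kcal/mol for the barrier in electronic energy above the reactant at its lowest located minimum at ωB97M-V/def2-TZVP//B3LYP-D3(BJ)/def2-SVP in the gas phase was 6.3 kcal/mol too high.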